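The forecaster thought first of a fragmentation in which one hydrogen is handed between two carbons while a bond beside them is cut. What can be read off the structures themselves? The reactant is `[H]/N=[C:9](C)\[N:2]=[CH:8]\CO`, and the products are `OC[C:8]#[N:2]` and `[H]/N=[CH:9]/C`. C8-H8 breaks, C9-H8 forms, and N2-C9 breaks. In the reactant C8 and N2 share a double bond, and in the product they share the triple bond of a cyano group. The four reacting atoms, H8, C8, N2 and C9, form a ring of four.

What did the forecaster make of that ring? The forecaster reasoned that a four-centre hydrogen shift joined to the cutting of a sigma bond would have poor orbital overlap. It reasoned that the hydrogen would have to bridge two carbons lying close to each other on either side of the nitrogen. From this the forecaster expected a high barrier, and it committed to one value for it. The forecaster thought that the hydroxymethyl group on C8 would help to loosen the bond to hydrogen, and that the methyl group and the terminal imine nitrogen would make C9 a reasonable acceptor for the hydrogen. For the geometry the forecaster pictured the hydrogen roughly in the middle between its two carbons, with the new bond to C9 expected to be stretched. The nitrogen-carbon bond was expected to be lengthened beyond a single bond, with its breaking considerable but incomplete. The forecaster concluded that an evenly bridged hydrogen should go with a central transition state.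

What has to be known next is where the atoms stand at the saddle point. The calculation gives C9-H8 at 1.65 Å and C8-H8 at 1.25 Å and N2-C9 at 2.25 Å at the transition state. The hydrogen, pictured roughly in the middle, thus lies nearer to C8 than the forecaster expected. How far has each bond changed there? To settle what the words mean: bond orders are Wiberg bond orders in the IAO basis and charges are IAO charges, at B3LYP-D3(BJ)/def2-SVP on the data set's geometries. On the bond between nitrogen and carbon, N2-C9 stands at 78% of its change in bond order at the transition state. On the two bonds to hydrogen: C8-H8 stands at 36% of its change in bond order, and C9-H8 stands at 23% of its change in bond order. Over all three, on average the three forming and breaking bonds stand at 45% of their change in bond order. The calculation also gives a bond order of 2.18 for C8-N2.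

How high does the saddle point lie? A convention is needed for that: energies are given in electronic energy at B3LYP-D3/TZVP in the gas phase, unless something else is named, and a barrier is counted from the reactant as the data set optimised it on its own. The RGD1 data set gives the energies, at B3LYP-D3/TZVP; ours, on the set's geometries, are the bond orders and charges, at B3LYP-D3(BJ)/def2-SVP; the set assigned the saddle point to this reaction with a trained classifier, and it reports no path followed from it at a DFT level. The calculation gives an 86.1 kcal/mol barrier in electronic energy at B3LYP-D3/TZVP in the gas phase (above the reactant as the data set optimised it on its own). Between the two sides it gives a 12.1 kcal/mol reaction energy in electronic energy at B3LYP-D3/TZVP in the gas phase (between the molecules of the two sides, each as the data set optimised it on its own). For the way back it gives a reverse barrier in electronic energy at B3LYP-D3/TZVP in the gas phase (above the separate products, each as the data set optimised it on its own) that comes to 74.0 kcal/mol.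

Now the verdicts, item by item. On the height: the blind forecast of 45.0 kcal/mol for the barrier in electronic energy at B3LYP-D3/TZVP in the gas phase (above the reactant as the data set optimised it on its own) was 41.1 kcal/mol too low. On the new bond to hydrogen: the blind forecast of 1.45 Å for C9-H8 at the transition state was 0.20 Å too short. On the bond between nitrogen and carbon: the forecast of 1.90 Å for N2-C9 was 0.35 Å too short. On the look of the saddle point: the blind forecast that the transition state would be central holds: this is a central transition state.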